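For the step `Cc1cc(C2CCC2)c[c:8]([N:7]=[N+:2]=[N-:4])[n:3]1>>Cc1cc(C2CCC2)c[c:8]2[n:7][n:2][n:4][n:3]12`, how high is the barrier at each of several levels of theory, and how far do the values differ from one level to another?

The azide group sits on C8, and C8 is bonded to the ring nitrogen N3. On the other side of N3 stands the ring carbon with the methyl group, and the ring carbon opposite N3 carries a cyclobutyl group. From C8 the azide chain runs through N7 and N2 to N4, so N4 is its end atom. The one bond that forms as drawn is N3-N4. The product is a bicycle, a five-membered ring fused to the six-membered ring, with one bond shared between them. In the azide, C8-N7 is drawn single and N2-N4 double; in the product, each lies in the new ring. As drawn, from left to right, this step is an azide-tetrazole ring closure.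

In the calculation, the saddle point and the minima on both sides were optimised at B3LYP-D3(BJ)/def2-SVP, and every other level is a single point on those structures. Three questions are open. What does going from the geometry's own level to each other level do to the barrier? How high is the barrier at each level? What reaction energy belongs to each level?

Before any number, a word on the convention: the level is B3LYP-D3(BJ)/def2-SVP in the gas phase, the energies are given in electronic energy and a barrier is counted from the minimum at the reactant end of the path, unless something else is named.

Begin with the shifts, one functional after another. From B3LYP-D3(BJ)/def2-SVP to M06-2X/def2-TZVP//B3LYP-D3(BJ)/def2-SVP the barrier, counted from the minimum at the reactant end of the path, rises by 3.4 kcal/mol; both barriers are in electronic energy in the gas phase. The second functional comes next, first with the basis set of the previous level. From B3LYP-D3(BJ)/def2-SVP to ωB97X-D/def2-TZVP//B3LYP-D3(BJ)/def2-SVP the barrier, counted from the minimum at the reactant end of the path, rises by 1.5 kcal/mol; both barriers are in electronic energy in the gas phase. The next level keeps this second functional and has another basis set. From B3LYP-D3(BJ)/def2-SVP to ωB97X-D/6-311+G(d,p)//B3LYP-D3(BJ)/def2-SVP the barrier, counted from the minimum at the reactant end of the path, moves by 0.6 kcal/mol: the two values count as about the same; both barriers are in electronic energy in the gas phase.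

Now the barriers themselves, in the same order of levels, beginning at the geometry's own level. The calculation there gives a barrier that comes to 19.6 kcal/mol in electronic energy above the minimum at the reactant end of the path at B3LYP-D3(BJ)/def2-SVP in the gas phase. The first of the single points yields a barrier that comes to 23.0 kcal/mol in electronic energy above the minimum at the reactant end of the path at M06-2X/def2-TZVP//B3LYP-D3(BJ)/def2-SVP in the gas phase. The second single point yields a barrier that comes to 21.1 kcal/mol in electronic energy above the minimum at the reactant end of the path at ωB97X-D/def2-TZVP//B3LYP-D3(BJ)/def2-SVP in the gas phase. The third single point returns a barrier that comes to 20.2 kcal/mol in electronic energy above the minimum at the reactant end of the path at ωB97X-D/6-311+G(d,p)//B3LYP-D3(BJ)/def2-SVP in the gas phase.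

That leaves the two ends of the path, taken in the same order. The geometry's own level has a -0.8 kcal/mol reaction energy in electronic energy between the minima at the two ends of the path at B3LYP-D3(BJ)/def2-SVP in the gas phase. The first single point has a -4.6 kcal/mol reaction energy in electronic energy between the minima at the two ends of the path at M06-2X/def2-TZVP//B3LYP-D3(BJ)/def2-SVP in the gas phase. The second single point has a -4.9 kcal/mol reaction energy in electronic energy between the minima at the two ends of the path at ωB97X-D/def2-TZVP//B3LYP-D3(BJ)/def2-SVP in the gas phase. The third single point has a -5.3 kcal/mol reaction energy in electronic energy between the minima at the two ends of the path at ωB97X-D/6-311+G(d,p)//B3LYP-D3(BJ)/def2-SVP in the gas phase.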